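What happens when these two molecules meet, and how high is the barrier for it?

Start with the groups on the reacting atoms in the reaction as drawn: `C/[N+:1]([CH2-:3])=[CH:4]\C#N.CS[C:6]#[C:2]C>>CS[C:6]1=[C:2](C)[C@@H:4](C#N)[N:1](C)[CH2:3]1`. In the first molecule, `[CH2-:3]/[N+:1](C)=[CH:4]/C#N`, three atoms form a chain: C3, N1 and C4. C3 is a methylene end with a formal negative charge, and it carries two hydrogens. N1 in the middle carries a methyl group and the formal positive charge. C4 at the other end holds one hydrogen and the cyano group, and a double bond ties it to N1.

The second molecule, `C[C:2]#[C:6]SC`, has its triple bond at C2-C6. C6 carries a methylthio group, with the sulfur bonded directly to it, and C2 carries a methyl group.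

Now count the ends. The chain offers two carbon ends, C3 and C4, and the triple bond offers two carbons, C2 and C6. The product, `CS[C:6]1=[C:2](C)[C@@H:4](C#N)[N:1](C)[CH2:3]1`, tells how they pair: C4 is bonded to C2, the carbon with the methyl group, and C3 is bonded to C6, the carbon with the methylthio group. Two new bonds form in the same step, C4-C2 and C3-C6. The product has a five-membered ring of N1, C3, C6, C2 and C4, with three of these atoms from the chain and two from the triple bond. C2-C6 drops to a double bond, and it stays in the ring with the methylthio group on one carbon and the methyl group on the other. N1 ends with three single bonds, to its methyl group, C3 and C4, and the product as drawn bears no formal charges. C4 now has four different neighbours: hydrogen, the cyano group, N1 and C2.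

How high is the saddle point on the way from the two molecules to this ring?

No structure was relaxed in a solvent: each number there rests on single points at the gas-phase geometries and is set against the gas phase; energies are electronic, at B3LYP-D3(BJ)/def2-SVP, the barrier counted from the complex of the two partners; 0.5 kcal/mol or less counts as about the same. The calculation gives this ring closure a barrier of 7.1 kcal/mol in the gas phase. For acetonitrile, the conductor-like model raises the barrier by 1.0 kcal/mol; SMD raises it by 0.8 kcal/mol. The sulfur stays bonded to C6 on both sides of the arrow. For toluene, the conductor-like model raises the barrier by 0.5 kcal/mol; SMD raises it by 0.3 kcal/mol: both count as about the same as in the gas phase. The cyano group stays on C4 from reactant to product. Between the two solvents in the conductor-like model the barrier differs by 0.5 kcal/mol, which counts as about the same. By charge is meant the IAO charge. The labelled atoms are the chain C3, N1, C4 and the triple-bonded pair C2, C6; at them C4-C2 and C3-C6 form and C2-C6 drops to a double bond. The labelled atoms bear 0.13 e less charge, whatever its sign, at the transition state than at the reactant end of the path. Take 100 steps computed alike whose labelled atoms bear over 0.10 e less charge, signs aside, at the transition state: acetonitrile in the conductor-like model lowers the barrier in 31 of them, leaves it about the same in 36 and raises it in 33; this step is among the 33 with the higher barrier; in SMD acetonitrile raises this step's barrier.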